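Two carbonyl groups sit directly on the reacting atoms of the reaction as drawn, `COC(=O)[C:5]1=[C:8](C(C)=O)[C@H:4]2[CH:3]=[CH:6][C@@H:9]1[CH2:2][CH2:1]2>>COC(=O)[c:5]1[c:8](C(C)=O)[cH:4][cH:3][cH:6][cH:9]1.[CH2:2]=[CH2:1]`. As drawn, from left to right, this step is a retro-Diels-Alder loss of an alkene from a bicyclooctadiene to an arene. The reactant, `COC(=O)[C:5]1=[C:8](C(C)=O)[C@H:4]2[CH:3]=[CH:6][C@@H:9]1[CH2:2][CH2:1]2`, has two bridgehead carbons, C4 and C9, each bearing one hydrogen, and three two-carbon bridges run between them. Any two of these bridges make up a six-membered ring. The first bridge is the substituted alkene: C8 is bonded to C4 and bears the acetyl group, and C5 is bonded to C9 and bears the methyl ester. The two carbonyl carbons therefore stand on neighbouring alkene carbons, and each of those alkene carbons is bonded to a bridgehead. The second bridge is an alkene with one hydrogen on each carbon: C3 is bonded to C4, and C6 is bonded to C9. The third bridge is saturated, with the methylene carbon C1 on C4 and the methylene carbon C2 on C9. Two bonds break, C4-C1 and C9-C2, and these are the two links that tie the saturated bridge to the bridgeheads. Every other change is one of bond order between atoms that stay bonded. The ester and acetyl groups keep all their own bonds as drawn. C4-C8, C4-C3, C5-C9 and C9-C6 gain double-bond character. C8-C5 and C6-C3, both double as drawn in the reactant, become bonds of the new ring. That new ring in `COC(=O)[c:5]1[cH:9][cH:6][cH:3][cH:4][c:8]1C(C)=O` is a benzene ring, with the methyl ester on C5 and the acetyl group on the adjacent C8, and a single hydrogen on each of C4, C3, C6 and C9. The saturated bridge departs as `[CH2:2]=[CH2:1]`, in which C2-C1 rises to a double bond. Gas phase, electronic energies, barriers from the reactant at its lowest located minimum; the geometries come from B3LYP-D3(BJ)/def2-SVP. This step's barrier reads 28.9 kcal/mol at B3LYP-D3(BJ)/def2-SVP and 26.7 kcal/mol at B3LYP-D3(BJ)/def2-TZVP, a move by -2.2 kcal/mol. The 112 steps of its class computed alike show -2.5 kcal/mol in the median for that change, eight of ten between -2.8 kcal/mol and -2.1 kcal/mol: this step lies inside that span. What to allow for on a next step of this class computed alike: 0.4 kcal/mol around the barrier at B3LYP-D3(BJ)/def2-SVP with the class's median added, as in eight of ten or more of these steps. This step's own sum, 26.4 kcal/mol, misses its barrier at B3LYP-D3(BJ)/def2-TZVP by 0.3 kcal/mol: within the allowance; without the median added the miss is 2.2 kcal/mol; this step is itself among the 112 steps counted. With the geometries unchanged, a better level, ωB97M-V/def2-TZVP, gives this step a barrier of 35.3 kcal/mol.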